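The reaction is `O=C[C:2]([CH:8]=[CH2:1])=[CH2:9].C/[N:4]=[CH:3]/C1OCCO1>>C[N:4]1[CH2:9][C:2](C=O)=[CH:8][CH2:1][C@H:3]1C1OCCO1`. In the diene, C2 carries a formyl group and is bonded to both the methylene end C9 and C8, and C8 leads on to the methylene end C1. In the other partner, N4 carries a methyl group, and C3 carries a hydrogen and a five-membered ring with two oxygen atoms. As drawn, from left to right, this step is a hetero-Diels-Alder reaction of a diene with a heterodienophile. Two bonds form, C1-C3 and C9-N4, so a ring of six atoms closes through N4, C9, C2, C8, C1 and C3. C3-N4 drops to a single bond, C1-C8 and C2-C9 drop to single bonds, and C8-C2 rises to a double bond. The formyl group stays on C2, and the oxygen-bearing ring stays on C3.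

How high is the climb to the exo transition state of this step? Which kind of energy does that height refer to, and from which starting point is it counted? A convention comes in here: the level is ωB97M-V/def2-TZVP//B3LYP-D3(BJ)/def2-SVP in the gas phase, the energies are given in electronic energy and a barrier is counted from the separated molecules, unless something else is named. On that footing, the calculation gives a 13.4 kcal/mol barrier above the separated molecules, in electronic energy at ωB97M-V/def2-TZVP//B3LYP-D3(BJ)/def2-SVP in the gas phase. Next comes a 15.7 kcal/mol barrier above the separated molecules, in electronic energy with zero-point energy at ωB97M-V/def2-TZVP//B3LYP-D3(BJ)/def2-SVP in the gas phase. The enthalpy of activation is the enthalpy of the transition state minus that of the starting point, at the same temperature and pressure. For this step the saddle point stands at a 14.9 kcal/mol barrier above the separated molecules, in enthalpy at ωB97M-V/def2-TZVP//B3LYP-D3(BJ)/def2-SVP in the gas phase. The step then has a 29.8 kcal/mol barrier above the separated molecules, in free energy (harmonic, 1 atm) at ωB97M-V/def2-TZVP//B3LYP-D3(BJ)/def2-SVP in the gas phase. The treatment of low modes gives a 30.1 kcal/mol barrier above the separated molecules, in free energy (low modes after Grimme, 1 atm) at ωB97M-V/def2-TZVP//B3LYP-D3(BJ)/def2-SVP in the gas phase. A change of standard state gives a 27.9 kcal/mol barrier above the separated molecules, in free energy (harmonic, 1 M) at ωB97M-V/def2-TZVP//B3LYP-D3(BJ)/def2-SVP in the gas phase, and also a 28.2 kcal/mol barrier above the separated molecules, in free energy (low modes after Grimme, 1 M) at ωB97M-V/def2-TZVP//B3LYP-D3(BJ)/def2-SVP in the gas phase.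

From where is the climb counted? Two partners offer two starting points: the separated molecules, and the complex that they form. That complex faces a 15.1 kcal/mol barrier above the complex of the two partners, in electronic energy at ωB97M-V/def2-TZVP//B3LYP-D3(BJ)/def2-SVP in the gas phase. The same complex faces an 18.3 kcal/mol barrier above the complex of the two partners, in free energy (low modes after Grimme, 1 atm) at ωB97M-V/def2-TZVP//B3LYP-D3(BJ)/def2-SVP in the gas phase. The two zeros can also be set against each other directly. Counted from the complex of the two partners the barrier in electronic energy at B3LYP-D3(BJ)/def2-SVP in the gas phase is 5.0 kcal/mol higher than counted from the separated molecules. The depth of the complex is no sharp number here: in a double-zeta basis close partners borrow each other's basis functions, and that lowers both the complex and the transition state by a few kcal/mol against the separated molecules.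

The path ends at the ring `CN1CC(C=O)=CC[C@H]1C1OCCO1`. The step has a reaction energy of -33.8 kcal/mol between the minima at the two ends of the path, in electronic energy at B3LYP-D3(BJ)/def2-SVP in the gas phase. The same path shows a reaction energy of -35.3 kcal/mol between the minima at the two ends of the path, in electronic energy at ωB97M-V/def2-TZVP//B3LYP-D3(BJ)/def2-SVP in the gas phase.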